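Which bonds must be made and broken in `COc1ccc([C-:3]([CH:2]=[CH2:7])[N+:1]#[C:9]C)cc1>>COc1ccc([C:3]2=[CH:2][CH2:7][C:9](C)=[N:1]2)cc1`, and what margin belongs to a further step of its class? C9-C7 is the one bond that has to be made. As drawn, from left to right, this step is a 1,5-electrocyclisation of a C-vinyl nitrile ylide. No bond has to be broken outright. The reactant carries two opposite formal charges on neighbouring atoms: C3 is the negative carbon and N1 the positive nitrogen. C3 bears a para-methoxyphenyl group and a vinyl group, whose inner carbon C2 holds one hydrogen and is double-bonded to C7, the terminal methylene carbon. N1 is triply bonded to C9, and C9 bears a methyl group. The product is a neutral five-membered ring of four carbon atoms and one nitrogen atom. In it, C7 is a methylene carbon bonded to C2 and C9, and N1 stands between C3 and C9 with no formal charge. C9-N1, a triple bond on the left, is a double bond on the right. C2-C7 drops to a single bond, and C3-C2 rises to a double bond. Reaction energies are differences between the reactant and the product, each at its lowest located minimum; only the level of the energy changes: the geometries are those of B3LYP-D3(BJ)/def2-SVP; the comparison is of electronic energies in the gas phase. This step's reaction energy reads -43.7 kcal/mol at B3LYP-D3(BJ)/def2-SVP and -42.4 kcal/mol at B3LYP-D3(BJ)/def2-TZVP; the shift is +1.3 kcal/mol. For this class (99 counted steps), the median shift is +1.2 kcal/mol, with eight of ten between +0.6 kcal/mol and +1.9 kcal/mol; this step is among those counted and lies inside that span. With a further step of this class in hand, the class's rule gives its reaction energy at B3LYP-D3(BJ)/def2-TZVP as the one at B3LYP-D3(BJ)/def2-SVP plus 1.2 kcal/mol, allowing 0.7 kcal/mol, as far as that span reaches from the median; such a margin covers the move from one level to the other and says nothing of the error left at the second. Applied to this step, the rule turns -43.7 kcal/mol into -42.5 kcal/mol (plus 1.2 kcal/mol); the calculation at B3LYP-D3(BJ)/def2-TZVP has -42.4 kcal/mol, 0.1 kcal/mol away, inside the margin. On the same geometries the more reliable ωB97M-V/def2-TZVP gives this step a reaction energy of -52.6 kcal/mol.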